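The forecaster thought this step would be a rearrangement over many centres, and that it would be more than a simple addition. I need the structures in front of me. Partner A is `C[CH2:3][NH:5][NH2:2]`, which bears N2, C3, N5 and H2, and partner B is `C[N:1]=[O:9]`, which bears N1 and O9. Three bonds form: N1-N5, C3-N2 and O9-H2. Two bonds break: C3-N5 and N2-H2. N1-O9 drops to a single bond. The ethyl group sits on N5 in partner A, and in the product it sits on N2.

Now the forecaster's reasoning, step by step. The forecaster reasoned that N1 should be the electrophilic end and that N5 should be the nucleophilic one. It thought N1-N5 would be the natural driving contact. The forecaster judged that the proton transfer should accompany such an addition through a cyclic arrangement. It thought the alkyl shift would be the costly event. The forecaster pictured C3 passing through a bridged position over both nitrogens, with only partial bonds to each. It reasoned that alkyl groups should migrate poorly between heteroatoms. The forecaster concluded that the shift would have to be advanced before the new carbon-nitrogen bond gave anything back. A late transition state was therefore expected. By that point N1-N5 should be short, near a stretched single bond. The proton should be close to O9, with O9-H2 only slightly beyond a normal bond. The forecaster reasoned that a forbidden-looking alkyl shift joined to a proton transfer should put the barrier above those of ordinary nucleophilic additions.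

I open the calculation with the height of the climb. Unless something else is named, an energy here is an electronic energy at B3LYP-D3(BJ)/def2-SVP in the gas phase, and a barrier is counted from the complex of the two partners. One functional gives a barrier in electronic energy above the complex of the two partners at M06-2X/def2-TZVP//B3LYP-D3(BJ)/def2-SVP in the gas phase that comes to 80.4 kcal/mol. Another gives a barrier in electronic energy above the complex of the two partners at ωB97M-V/def2-TZVP//B3LYP-D3(BJ)/def2-SVP in the gas phase that comes to 80.2 kcal/mol. The method behind the geometries gives a barrier in electronic energy above the complex of the two partners at B3LYP-D3(BJ)/def2-SVP in the gas phase that comes to 81.3 kcal/mol. The blind forecast of 52.0 kcal/mol for the barrier in electronic energy above the complex of the two partners at B3LYP-D3(BJ)/def2-SVP in the gas phase came out 29.3 kcal/mol too low.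

I commit to that height and ask who pays for it. I split the structure into its two partners. The electronic distortion energy of partner B at B3LYP-D3(BJ)/def2-SVP in the gas phase, 21.8 kcal/mol, is smaller than that of partner A, 122.2 kcal/mol. Against that stands an electronic interaction energy of -67.5 kcal/mol between the two distorted partners at the transition state at B3LYP-D3(BJ)/def2-SVP in the gas phase. The step as a whole carries a -7.2 kcal/mol reaction energy in electronic energy between the minima at the two ends of the path at B3LYP-D3(BJ)/def2-SVP in the gas phase.

What kind of path is this? The path runs in one stage. So one structure has to carry all the bond changes, and I read it one bond at a time.

I begin with the new nitrogen-nitrogen contact. The optimised path has N1-N5 at 1.40 Å at the product end of the path and N1-N5 at 1.55 Å at the transition state. The forecast of 1.85 Å for N1-N5 came out 0.30 Å too long.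

Now the proton on its way to oxygen. The computed geometries hold O9-H2 at 0.98 Å at the product end of the path and O9-H2 at 1.05 Å at the transition state. The forecast of 1.25 Å for O9-H2 came out 0.20 Å too long.

The proton's departure comes with N2-H2 at 1.03 Å at the reactant end of the path and N2-H2 at 1.57 Å at the transition state.

I turn to the ethyl carbon. On the breaking side stand C3-N5 at 1.45 Å at the reactant end of the path and C3-N5 at 1.94 Å at the transition state. On the forming side stand C3-N2 at 1.46 Å at the product end of the path and C3-N2 at 2.15 Å at the transition state.

Lengths alone leave me short of a common scale, so I switch to bond orders and charges. By bond order is meant the Wiberg bond order in the IAO basis, by charge the IAO charge.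

Charge flow is my next question. The gap from the HOMO of partner B to the LUMO of partner A at B3LYP-D3(BJ)/def2-SVP, 7.7 eV, is larger than the gap from the HOMO of partner A to the LUMO of partner B at B3LYP-D3(BJ)/def2-SVP, 2.9 eV. Partner A has given up 0.38 e of charge at the transition state, and partner B has taken up 0.38 e of charge at the transition state.

Last question: how far has each bond come? N1-N5 has made 78% of its change in bond order at the transition state. O9-H2 has made 74% of its change in bond order. N2-H2 has made 72% of its change in bond order. C3-N5 has made 58% of its change in bond order, and C3-N2 has made 35% of its change in bond order. Along the path C3-N2 lags behind N1-N5. The several forming and breaking bonds have made 64% of their change in bond order on average at the transition state, with a synchronicity of 0.87 at the transition state. The blind forecast that the transition state would be late holds: this is a late transition state.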